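`[CH:8]#[N+:3][CH2-:2].c1ccc(CC[C:4]#[CH:9])cc1`

The question is how the two reactants below join into one ring, and how high the barrier on that path stands. Two bonds have to be made, C8-C4 and C2-C9, and the drawing breaks none. The reaction as drawn is `[CH:8]#[N+:3][CH2-:2].c1ccc(CC[C:4]#[CH:9])cc1>>c1ccc(CC[C:4]2=[CH:9][CH2:2][N:3]=[CH:8]2)cc1`. The step drawn here, read from left to right, is a 1,3-dipolar cycloaddition of a nitrile ylide to an alkyne.

In the ylide, N3 stands between C8 and C2: it bears the positive formal charge, C2 bears the negative one and two hydrogens, and C8 bears one hydrogen. In the alkyne, C4 and C9 are the two carbons of the triple bond. C9 carries one hydrogen, and C4 carries the two-carbon chain that ends in the phenyl ring. That chain stays untouched in the drawing. C8 becomes bonded to C4 and C2 to C9, so the two ends of the ylide reach the two carbons of the alkyne. C4-C9, triple on the left of the arrow, drops to a double bond on the right. N3 ends up neutral, with a double bond to C8 and a single bond to C2. The product holds a five-membered ring with one nitrogen in it. Its members are C4, C9, C2, N3 and C8.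

What remains open can only be answered by calculation. What follows is electronic energy at B3LYP-D3(BJ)/def2-SVP in the gas phase wherever nothing else is named, with each barrier counted from the complex of the two partners. The bond orders are of Wiberg's kind, in the IAO basis and the charges are IAO charges.

The atoms to watch are C8 and C4, and with them C2 and C9. In the calculation, at 25% of the stretch of the path in which the bonds change the electronic energy at B3LYP-D3(BJ)/def2-SVP in the gas phase is 12.0 kcal/mol above the complex of the two partners, with C8-C4 at 2.44 Å (bond order 0.20), C2-C9 at 2.48 Å (0.21). Where does the transition state lie? The transition state comes at 26% of the stretch of the path in which the bonds change. How high does it stand? The calculation gives a 12.1 kcal/mol barrier in electronic energy above the complex of the two partners at B3LYP-D3(BJ)/def2-SVP in the gas phase, with a 13.2 kcal/mol barrier in electronic energy above the complex of the two partners at ωB97M-V/def2-TZVP//B3LYP-D3(BJ)/def2-SVP in the gas phase beside it. How far have the bond changes come at that point? Judged by how far the bond changes have come at the transition state, 20% on average (under 40% early, over 60% late), the transition state is early; the per cent of the stretch says where it lies on the way, which is another measure. Which of the two new bonds has come further there? C2-C9 and C8-C4 are about equally far along at the transition state. Do C8-C4 and C2-C9 change together or one after the other? Along the path C2-C9 and C8-C4 change together.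

Beyond the barrier, look at C8-C4 and C2-C9 once more. Along the computed path, at 97% of the stretch of the path in which the bonds change the electronic energy at B3LYP-D3(BJ)/def2-SVP in the gas phase is 73.1 kcal/mol below the complex of the two partners, with C8-C4 at 1.59 Å (bond order 1.01), C2-C9 at 1.66 Å (0.97). The point at 97% of that stretch is not the path's end: its energy stands 13.0 kcal/mol above the minimum at the product end of the path. The step has a reaction energy of -86.1 kcal/mol in electronic energy between the minima at the two ends of the path at B3LYP-D3(BJ)/def2-SVP in the gas phase.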